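`FC(F)(F)[C:7](CCCC/[CH:8]=[CH:2]/[CH:6]=[CH2:1])=[CH2:4]`

Start with the reactant as drawn. C7 bears the trifluoromethyl group and is double-bonded to C4, a bare methylene end. A tether of four methylene carbons runs from C7 to C8. C8 is one end of a diene running through C2 and C6 to C1, and C1 is another methylene end. C8 itself carries only the tether, one hydrogen and its link to C2.

The step as drawn: `FC(F)(F)[C:7](CCCC/[CH:8]=[CH:2]/[CH:6]=[CH2:1])=[CH2:4]>>FC(F)(F)[C@@:7]12CCCC[C@H:8]1[CH:2]=[CH:6][CH2:1][CH2:4]2`

As drawn, from left to right, this step is an intramolecular Diels-Alder reaction.

Reading the drawing atom by atom, C1-C4 and C8-C7 form. C6-C2 rises to a double bond, while C1-C6, C2-C8 and C4-C7 each drop to a single bond. The product has two fused six-membered rings, one closed by the new bonds and one closed by the tether. The trifluoromethyl group stays on C7, now a ring-fusion carbon, and the one remaining double bond lies between C2 and C6. The saddle point studied here has the trans shape.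

From the structures alone, what height of barrier would one guess? The forecaster reasoned that the trifluoromethyl group would pull electron density out of the C7-C4 alkene and make it a better partner for the diene. That should bring the barrier below that of an unactivated alkene. Against this, the forecaster expected a cost at C7, a carbon that would turn quaternary. The forecaster judged a trans arrangement with this tether to be comfortable. The forecaster concluded that the barrier should land mid-range for a cycloaddition.

For the energy of reaction, the forecaster reasoned that trading two pi bonds for two sigma bonds would release a great deal. It expected the two six-membered rings to add no penalty of their own. The quaternary centre and the trifluoromethyl group at the fusion should take back a little of that gain.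

Now for the calculation. What follows is electronic energy at ωB97M-V/def2-TZVP on geometries from B3LYP-D3(BJ)/def2-SVP in the gas phase wherever nothing else is named, with each barrier counted from the reactant at its lowest located minimum.

The calculation gives this saddle point a barrier in electronic energy above the reactant at its lowest located minimum at ωB97M-V/def2-TZVP//B3LYP-D3(BJ)/def2-SVP in the gas phase that comes to 29.4 kcal/mol.

The blind forecast of 27.0 kcal/mol for the barrier in electronic energy above the reactant at its lowest located minimum at ωB97M-V/def2-TZVP//B3LYP-D3(BJ)/def2-SVP in the gas phase was 2.4 kcal/mol too low.

Next, the same structures under other methods: with the saddle point and the minima on both sides kept as optimised at B3LYP-D3(BJ)/def2-SVP, the barrier in electronic energy above the reactant at its lowest located minimum in the gas phase comes to 23.5 kcal/mol at B3LYP-D3(BJ)/def2-SVP, 32.6 kcal/mol at B3LYP/6-31G(d), 28.2 kcal/mol at B3LYP-D3(BJ)/def2-TZVP, 29.8 kcal/mol at ωB97X-D/6-311+G(d,p) and 29.4 kcal/mol at ωB97M-V/def2-TZVP.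

Set against the method of the geometry itself, in electronic energy in the gas phase, the change from B3LYP-D3(BJ)/def2-SVP to B3LYP/6-31G(d)//B3LYP-D3(BJ)/def2-SVP raises the barrier, counted from the reactant at its lowest located minimum, by 9.1 kcal/mol.

Likewise, in electronic energy in the gas phase, the change from B3LYP-D3(BJ)/def2-SVP to B3LYP-D3(BJ)/def2-TZVP//B3LYP-D3(BJ)/def2-SVP raises the barrier, counted from the reactant at its lowest located minimum, by 4.7 kcal/mol.

In the same way, in electronic energy in the gas phase, the change from B3LYP-D3(BJ)/def2-SVP to ωB97X-D/6-311+G(d,p)//B3LYP-D3(BJ)/def2-SVP raises the barrier, counted from the reactant at its lowest located minimum, by 6.4 kcal/mol.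

Then, going from the gas phase to a conductor-like polarizable continuum model of acetonitrile at B3LYP-D3(BJ)/def2-SVP, in electronic energy, moves the barrier, counted from the reactant at its lowest located minimum, by 0.5 kcal/mol, which counts as about the same.

Alongside it, going from the gas phase to the SMD (solvation model based on density) continuum model of acetonitrile at B3LYP-D3(BJ)/def2-SVP, in electronic energy, moves the barrier, counted from the reactant at its lowest located minimum, by 0.1 kcal/mol, which counts as about the same.

For toluene, going from the gas phase to a conductor-like polarizable continuum model of toluene at B3LYP-D3(BJ)/def2-SVP, in electronic energy, moves the barrier, counted from the reactant at its lowest located minimum, by 0.3 kcal/mol, which counts as about the same.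

Similarly, going from the gas phase to the SMD (solvation model based on density) continuum model of toluene at B3LYP-D3(BJ)/def2-SVP, in electronic energy, moves the barrier, counted from the reactant at its lowest located minimum, by 0.1 kcal/mol, which counts as about the same.

That leaves where the step leads.

The path ends with a -37.4 kcal/mol reaction energy in electronic energy between the minima at the two ends of the path at ωB97M-V/def2-TZVP//B3LYP-D3(BJ)/def2-SVP in the gas phase.

It also carries a -34.0 kcal/mol reaction energy in electronic energy between the minima at the two ends of the path at B3LYP-D3(BJ)/def2-SVP in the gas phase.

The calculation adds a -39.1 kcal/mol reaction energy in electronic energy between the separate, relaxed molecules of the two sides at ωB97M-V/def2-TZVP//B3LYP-D3(BJ)/def2-SVP in the gas phase.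

The blind forecast of -38.0 kcal/mol for the reaction energy in electronic energy between the separate, relaxed molecules of the two sides at ωB97M-V/def2-TZVP//B3LYP-D3(BJ)/def2-SVP in the gas phase was 1.1 kcal/mol too high, which counts as a hit.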